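`c1cc([C:10]([CH:3]=[C:4]=[O:9])=[O:6])co1.CO[C:1]#[CH:7]>>CO[c:1]1[o:6][c:10](-c2ccoc2)[cH:3][c:4](=[O:9])[cH:7]1`

`c1cc([C:10]([CH:3]=[C:4]=[O:9])=[O:6])co1.C[C:1]#[CH:7]>>C[c:1]1[o:6][c:10](-c2ccoc2)[cH:3][c:4](=[O:9])[cH:7]1`

Read from left to right, both reactions drawn here are of one class: each is a [4+2] cycloaddition of an alpha-oxoketene with an alkyne to a 4H-pyran-4-one.

The ketene partner is the same molecule in both reactions, `[O:9]=[C:4]=[CH:3][C:10](=[O:6])c1ccoc1`. Its ketone carbon C10 holds O6 and a furan ring, and the neighbouring carbon C3, with one hydrogen, runs on into the ketene carbon C4 and its oxygen O9. The other partner is in each case a terminal alkyne whose triple bond joins C1 and C7, with a hydrogen on C7: methoxyacetylene, `[CH:7]#[C:1]OC`, in the methoxy member and propyne, `[CH:7]#[C:1]C`, in the methyl member. Two bonds form in each reaction, O6-C1 and C4-C7, and no bond breaks. O6-C10 drops to a single bond, C3-C4 drops to a single bond, C10-C3 rises to a double bond, and C1-C7 drops from a triple to a double bond. The one group that is changed sits directly on C1, an atom that gains a bond: a methoxy group in the methoxy member, a methyl group in the methyl member. The products are `COc1cc(=O)cc(-c2ccoc2)o1` from the methoxy member and `Cc1cc(=O)cc(-c2ccoc2)o1` from the methyl member. Each has a new six-membered ring with one oxygen in it and a furan ring as a substituent.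

The geometries come from the gas phase for both media; a barrier means, for both members, the height above the separated molecules; which barrier is the lower is said only for gaps over 1.0 kcal/mol; every barrier below is an electronic energy at B3LYP-D3(BJ)/def2-SVP.

For the methoxy member the barrier in the gas phase is 2.8 kcal/mol, for the methyl member it is 12.1 kcal/mol: the methoxy member has the lower one, by 9.3 kcal/mol.

In a conductor-like polarizable continuum model of acetonitrile one finds a barrier of 6.1 kcal/mol for the methoxy member and of 14.9 kcal/mol for the methyl member: the methoxy member has the lower one, by 8.8 kcal/mol.

Between the gas phase and the conductor-like model of acetonitrile the two barriers move by +3.3 kcal/mol (the methoxy member) and +2.8 kcal/mol (the methyl member); the gap between the two, counted as the methyl member's barrier less the methoxy member's, changes from +9.3 kcal/mol to +8.8 kcal/mol, by 0.5 kcal/mol.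

Across 299 counted pairs of 216 reactions in this class, barriers move by 2.6 kcal/mol in the median, gaps by 0.4 kcal/mol, each taken without its sign; in eight of ten pairs the gap moves by 0.7 kcal/mol at most; of the 196 pairs whose gap is called in the gas phase, the order is kept in the conductor-like model of acetonitrile by 170, turned round by 2 and too close to call for 24; this pair is one of those counted.

For a further pair of this class, take the gap in the gas phase as the estimate of the gap in the conductor-like model of acetonitrile, usually to within 0.7 kcal/mol; a single barrier is another matter: its median move, 2.6 kcal/mol, is at least twice the gap's, 0.4 kcal/mol; what is counted is how the change of medium carries through a pair, not the error of the continuum model.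

This pair's gap moves by 0.5 kcal/mol, within the 0.7 kcal/mol that eight of ten keep; the methoxy member has the lower barrier in the gas phase and in the conductor-like model of acetonitrile alike: the order holds.

How often such an estimate holds was counted on some computed cases of the class; for further cases it may hold less often.

Outside that comparison, on the same geometries, the more reliable ωB97M-V/def2-TZVP gives gas-phase barriers of 10.1 kcal/mol for the methoxy member and 20.0 kcal/mol for the methyl member.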